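`Br[c:2]1o[cH:5][cH:7][cH:1]1.O=C(C(F)(F)F)[CH:4]=[CH2:6]`

Two carbon-carbon bonds have to be made in this step, and no bond is broken outright. C2-C4 forms between the bromine-bearing carbon of the furan `Br[c:2]1[cH:1][cH:7][cH:5]o1` and the carbon of `[CH2:6]=[CH:4]C(=O)C(F)(F)F` that carries the trifluoroacetyl group. C5-C6 forms between the other carbon next to the ring oxygen and the methylene end of the alkene. Within the furan, C2-C1 drops to a single bond and C7-C5 drops to a single bond, while C1-C7 rises to a double bond. In the alkene partner, C4-C6 drops to a single bond. The reacting atoms form a ring of six atoms at the transition state, which is exo with the enone s-cis, and the product is the oxygen-bridged bicycle `O=C([C@@H]1C[C@H]2C=C[C@]1(Br)O2)C(F)(F)F`.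

How high is this one saddle point, and how does the quoted height depend on the kind of energy and on the starting point of the count? A convention is needed before any value: unless something else is named, an energy here is an electronic energy at ωB97M-V/def2-TZVP on geometries from B3LYP-D3(BJ)/def2-SVP in the gas phase, and a barrier is counted from the separated molecules. Under that convention the calculation gives a 15.7 kcal/mol barrier in electronic energy above the separated molecules at ωB97M-V/def2-TZVP//B3LYP-D3(BJ)/def2-SVP in the gas phase.

The kinds of energy can now be taken in turn. For the vibrational ground state, going from electronic energy to electronic energy with zero-point energy at B3LYP-D3(BJ)/def2-SVP in the gas phase raises the barrier, counted from the separated molecules, by 1.3 kcal/mol. For the thermal correction, going from electronic energy to enthalpy at B3LYP-D3(BJ)/def2-SVP in the gas phase moves the barrier, counted from the separated molecules, by 0.7 kcal/mol, which counts as about the same. The next kind is a 30.7 kcal/mol barrier in free energy (harmonic, 1 atm) above the separated molecules at ωB97M-V/def2-TZVP//B3LYP-D3(BJ)/def2-SVP in the gas phase.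

Soft vibrations can be handled in another way. In the treatment after Grimme, the entropy of each vibration is placed between that of a harmonic oscillator and that of a free rotor, closer to the rotor the softer the vibration, while zero-point energy and enthalpy stay harmonic. With it the same saddle point stands at a 31.5 kcal/mol barrier in free energy (low modes after Grimme, 1 atm) above the separated molecules at ωB97M-V/def2-TZVP//B3LYP-D3(BJ)/def2-SVP in the gas phase. A change of standard state leads to a 29.6 kcal/mol barrier in free energy (low modes after Grimme, 1 M) above the separated molecules at ωB97M-V/def2-TZVP//B3LYP-D3(BJ)/def2-SVP in the gas phase.

What remains is the starting point of the count. From where else can the climb to this saddle point be counted? The computed result for the other zero is a 20.3 kcal/mol barrier in electronic energy above the complex of the two partners at ωB97M-V/def2-TZVP//B3LYP-D3(BJ)/def2-SVP in the gas phase. In free energy the same zero yields a 22.8 kcal/mol barrier in free energy (low modes after Grimme, 1 atm) above the complex of the two partners at ωB97M-V/def2-TZVP//B3LYP-D3(BJ)/def2-SVP in the gas phase. On the level of the geometries themselves, counted from the complex of the two partners the barrier in electronic energy at B3LYP-D3(BJ)/def2-SVP in the gas phase is 6.8 kcal/mol higher than counted from the separated molecules. Keep basis-set superposition in mind: with a double-zeta basis, partners that sit close use each other's basis functions, so the complex and the saddle point both come out a few kcal/mol too low relative to the separated molecules.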